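A: Take the step as drawn: `[cH:8]1[c:3](cc(-c2ccccc2)n1S(c1ccc(cc1)C)(=O)=O)C(N)=O.[CH3:5]>>C1[C:3](C(N)=O)[C@H:8](N(C=1c1ccccc1)S(c1ccc(C)cc1)(=O)=O)[CH3:5]`. In the substrate, C8 carries one hydrogen and is bonded to the ring nitrogen and to C3. C3 carries the carboxamide group. The ring nitrogen bears a tolyl sulfonyl group, and the ring carbon on its other side bears the phenyl group.

B: And the partner?

A: The methyl radical, `[CH3:5]`, with its carbon labelled C5.

B: What kind of step is this?

A: The change drawn is an attack of a small carbon radical at a carbon of a five-membered aromatic ring.

B: Which bonds change?

A: C8-C5 forms, and nothing breaks as drawn. C8-C3 becomes single in the product, which has its unpaired electron on C3.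

B: How long is the forming bond at the transition state, and how does the ring bond look in that structure?

A: The saddle point shows C8-C5 at 2.27 Å at the saddle point and C8-C3 measuring 1.39 Å at the saddle.

B: What does the ring bond look like on either side of it?

A: The computation finds C8-C3 at 1.36 Å at the reactant end of the path and C8-C3 measuring 1.50 Å at the product end of the path.

B: How large is the barrier?

A: For the energies, barriers start from the separated molecules, in gas-phase electronic energy. The source of energies and structures is a neural network potential named OrbMol v2. The climb comes out as a 3.3 kcal/mol barrier. A single initial conformer stands behind the barrier.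

B: And where does the step finish?

A: The calculation places it at a -34.6 kcal/mol reaction energy, between the separate, relaxed molecules of both sides. The potential approximates ωB97M-V in def2-TZVPD. One shift fitted to DFT on similar steps raised the energy of the separated reactants by four tenths of a kcal/mol.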